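Start with the ring of four reacting atoms at the saddle point, the ring in which the bonds change, and read it from the drawing: `C=[CH:4][CH:8]=O.N[CH:9]=[O:7]>>C=[CH:4][C@H:9](N)[O:7][CH:8]=O`. The steps classed with this one are steps that start from two molecules, taken from a public data set and computed anew; they share one pattern of bonds with it: a carbon-carbon bond forms, a carbon-oxygen bond forms, a carbon-carbon bond breaks and a carbon-oxygen double bond becomes a single bond. The class takes in which changing bonds share an atom and leaves out all else in a structure; in size the members go up to 10 non-hydrogen atoms.

You have two molecules here. What is the one on the left? It is acrolein, a three-carbon aldehyde: a methylene end doubly bonded to C4, and C4 singly bonded to the aldehyde carbon C8, which carries one hydrogen and a doubly bonded oxygen. And its partner? That is formamide, where C9 carries one hydrogen, an amino group and the doubly bonded oxygen O7. Which atoms make up the ring, then? C4 and C8 come from acrolein, C9 and O7 from formamide.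

Now the changes. C8-C4 breaks, and that parts the vinyl group from the aldehyde carbon. C9-C4 is the new carbon-carbon bond, and the vinyl group now stands on C9. O7-C8 is the new carbon-oxygen bond, and C9-O7 drops to a single bond. What is new in the product? C9 is a stereocentre as drawn, bearing the vinyl group, the amino group, a hydrogen and O7. C8 is now the carbon of a formate ester group, bonded to O7.

B3LYP-D3(BJ)/def2-SVP for energies, geometries and harmonic frequencies alike, ideal gases at 298.15 K and 1 atm each; in this class two molecules meet at the saddle point, and barriers count from the separated molecules. A free energy of activation holds more than the electronic barrier: the changes in zero-point energy and thermal enthalpy, and the entropy change times minus the temperature. This step's barrier goes from 60.7 kcal/mol in electronic energy to 73.8 kcal/mol in free energy: by +13.1 kcal/mol. The entropy term alone comes to +13.0 kcal/mol: at the saddle point two molecules move as one unit, and free motion has turned into vibration. In the 72 steps counted for this class the median correction is +13.2 kcal/mol, four in five from +11.1 kcal/mol to +15.2 kcal/mol; this step's correction lies inside that range. The rule to carry over: electronic barrier plus 13.2 kcal/mol gives the barrier in free energy, within 2.1 kcal/mol for at least four in five counted steps. Here: 60.7 kcal/mol plus 13.2 kcal/mol makes 73.9 kcal/mol, against 73.8 kcal/mol computed: 0.1 kcal/mol apart, inside the margin.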